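`C[CH:6]=[N+:5]=[N-:4].COC(OC)[C:2](C)=[CH2:1]`

Two bonds have to be made, C6-C1 and N4-C2, and the reaction that demands them is `C[CH:6]=[N+:5]=[N-:4].COC(OC)[C:2](C)=[CH2:1]>>COC(OC)[C@:2]1(C)[N:4]=[N:5][C@H:6](C)[CH2:1]1`. No drawn bond is lost outright: C1-C2 drops to a single bond, and C6-N5 drops to a single bond. N5-N4 is drawn double on both sides of the arrow, and a sceptic leaves that bond there. Take nothing on trust and read the drawing atom by atom. C6 carries a methyl group and one hydrogen and stands at the end of the chain C6, N5, N4. N5 bears the formal positive charge and N4 the formal negative one. In the other molecule, C1 is a methylene end, double-bonded to C2. C1 bears two hydrogens and nothing else. C2 carries a methyl group and a carbon bearing two methoxy groups. The ring drawn on the right has five atoms: C2, N4, N5, C6 and C1.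

The step drawn here, read from left to right, is a 1,3-dipolar cycloaddition of a diazo compound to an alkene.

C6 pairs with C1 and N4 pairs with C2, and a sceptic grants the drawing only this much. Everything beyond it rests on the calculation. The conventions come now, once. Unless something else is named, an energy here is an electronic energy at B3LYP-D3(BJ)/def2-SVP in the gas phase and a barrier is counted from the complex of the two partners. The bond orders are of Wiberg's kind, in the IAO basis.

Where, between the two ends of the path, does the transition state lie? The transition state lies at 36% of the stretch of the path in which the bonds change. How far have the forming bonds got at that point? At the transition state the two forming bonds stand, on average, at 31% of their change in bond order; under 40% counts as early and over 60% as late, so it is early; the per cent of the stretch measures something else, the place on the way. Along the path the bonds change in one stage. How high does that point stand, then? The calculation gives a 14.6 kcal/mol barrier above the complex of the two partners, in electronic energy at B3LYP-D3(BJ)/def2-SVP in the gas phase. Beside it stands a 16.4 kcal/mol barrier above the complex of the two partners, in electronic energy at ωB97M-V/def2-TZVP//B3LYP-D3(BJ)/def2-SVP in the gas phase.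

Now the atoms themselves: C6 against C1, N4 against C2. What separates each pair further along the path? 50% into the stretch of the path in which the bonds change, the electronic energy at B3LYP-D3(BJ)/def2-SVP in the gas phase stands at 11.5 kcal/mol above the complex of the two partners; C6-C1 is 2.06 Å long (bond order 0.57), N4-C2 is 2.21 Å long (0.42). And what separates C6 from C1, and N4 from C2, toward the far edge of the stretch? 99% into that stretch the energy stands at -24.4 kcal/mol; C6-C1 is 1.57 Å long (bond order 0.97), N4-C2 is 1.67 Å long (0.85). The point at 99% of that stretch is not the path's end: its energy stands 6.2 kcal/mol above the minimum at the product end of the path. Computed, the step has a reaction energy of -30.6 kcal/mol between the minima at the two ends of the path, in electronic energy at B3LYP-D3(BJ)/def2-SVP in the gas phase. B3LYP-D3(BJ)/def2-SVP puts this step's reaction energy too high: on the same geometries ωB97M-V/def2-TZVP gives -38.3 kcal/mol.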